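`Fc1cccc([C:5]#[N+:6][O-:3])c1.C[C:8](F)=[CH2:4]`

Two bonds have to be made in this step, C5-C8 and O3-C4, and no bond is drawn as broken. The partners are `Fc1cccc([C:5]#[N+:6][O-:3])c1`, in which C5, N6 and O3 stand in a row with the fluorinated phenyl ring on C5, and `C[C:8](F)=[CH2:4]`, in which C8 carries a methyl group and a fluorine atom while C4 is a methylene end. As drawn, C5-N6 drops to a double bond and C8-C4 drops to a single bond. The result is `C[C@@:8]1(F)[C:5](c2cccc(F)c2)=[N:6][O:3][CH2:4]1`, where the substituted carbon C8 stands next to the carbon that bears the aryl group and the methylene carbon C4 is joined to oxygen. At the saddle point the reacting atoms form a ring of five atoms.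

The saddle point and the minima on both sides were optimised at B3LYP-D3(BJ)/def2-SVP in the gas phase; every other level treated below is a single point on those structures. What is open, then, is this: how high is the barrier at the geometry's own level, what does each of the other levels make of it, and by how much does each number differ from the first? On the convention, what follows is electronic energy at B3LYP-D3(BJ)/def2-SVP in the gas phase wherever nothing else is named, with each barrier counted from the separated molecules.

The optimisation level itself yields a barrier of 13.5 kcal/mol in electronic energy above the separated molecules at B3LYP-D3(BJ)/def2-SVP in the gas phase. Taking the remaining levels by name, the next entry is a barrier of 18.8 kcal/mol in electronic energy above the separated molecules at B3LYP/6-31G(d)//B3LYP-D3(BJ)/def2-SVP in the gas phase. Three levels share the following family name, and the list opens with a barrier of 16.9 kcal/mol in electronic energy above the separated molecules at M06-2X/6-31G(d)//B3LYP-D3(BJ)/def2-SVP in the gas phase. Beside it stands a barrier of 19.5 kcal/mol in electronic energy above the separated molecules at M06-2X/6-311+G(d,p)//B3LYP-D3(BJ)/def2-SVP in the gas phase. The third of them has a barrier of 22.3 kcal/mol in electronic energy above the separated molecules at M06-2X/def2-TZVP//B3LYP-D3(BJ)/def2-SVP in the gas phase. The series of barriers closes with a barrier of 18.9 kcal/mol in electronic energy above the separated molecules at ωB97M-V/def2-TZVP//B3LYP-D3(BJ)/def2-SVP in the gas phase.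

The reaction energy is taken here only at the two ends of that series. For the geometry's own level the calculation finds a reaction energy in electronic energy between the separate, relaxed molecules of the two sides at B3LYP-D3(BJ)/def2-SVP in the gas phase that comes to -40.5 kcal/mol. At the other end one obtains a reaction energy in electronic energy between the separate, relaxed molecules of the two sides at ωB97M-V/def2-TZVP//B3LYP-D3(BJ)/def2-SVP in the gas phase that comes to -46.7 kcal/mol.

The shifts of the barrier are given in the same order of levels. Set against B3LYP-D3(BJ)/def2-SVP, B3LYP/6-31G(d)//B3LYP-D3(BJ)/def2-SVP raises the barrier, counted from the separated molecules, by 5.2 kcal/mol, both in electronic energy in the gas phase. Set against B3LYP-D3(BJ)/def2-SVP, M06-2X/6-31G(d)//B3LYP-D3(BJ)/def2-SVP raises the barrier, counted from the separated molecules, by 3.4 kcal/mol, both in electronic energy in the gas phase. Set against B3LYP-D3(BJ)/def2-SVP, M06-2X/6-311+G(d,p)//B3LYP-D3(BJ)/def2-SVP raises the barrier, counted from the separated molecules, by 5.9 kcal/mol, both in electronic energy in the gas phase. Set against B3LYP-D3(BJ)/def2-SVP, M06-2X/def2-TZVP//B3LYP-D3(BJ)/def2-SVP raises the barrier, counted from the separated molecules, by 8.7 kcal/mol, both in electronic energy in the gas phase. Set against B3LYP-D3(BJ)/def2-SVP, ωB97M-V/def2-TZVP//B3LYP-D3(BJ)/def2-SVP raises the barrier, counted from the separated molecules, by 5.3 kcal/mol, both in electronic energy in the gas phase.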